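`C[C:1]1([N+:7](C)(C)[O-:5])CC[CH2:6]1`

What happens to the barrier of this elimination when the methyl group on C1 is replaced by a 1,3-dioxolan-2-yl group?

Let us begin with the drawing, `C[C:1]1([N+:7](C)(C)[O-:5])CC[CH2:6]1>>C[C:1]1=[CH:6]CC1.C[N:7](C)[OH:5]`. The drawn reactant holds a four-membered carbon ring. C1 carries a methyl group and the nitrogen N7, which bears two further methyl groups and the oxygen O5. Next to C1 in the ring stands C6, and one of its hydrogens is H6. Now look at the other reactant, `C[N+:7](C)([O-:5])[C:1]1(C2OCCO2)CC[CH2:6]1`, where a 1,3-dioxolan-2-yl group stands on C1 in place of the methyl group. Across the step, the H6-O5 bond forms, the H6-C6 bond breaks, the C1-N7 bond breaks, and C6-C1 rises to a double bond. The changed group stands directly on C1, an atom that loses a bond in this step.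

What might one look for from the structures alone? The forecaster pictured C1 with some positive character at the transition state. The forecaster reasoned that a methyl group would be a mild donor, supporting that charge and the alkene that forms. The forecaster argued that the two oxygens of the 1,3-dioxolan-2-yl group would pull electron density from C1, and that this group would support the alkene less. The forecaster concluded that the methyl member would have the lower barrier, and it guessed a size for the gap.

The setting, unless another is named: electronic energy, ωB97M-V/def2-TZVP//B3LYP-D3(BJ)/def2-SVP, the gas phase, with a barrier measured from the reactant at its lowest located minimum. The blind forecast that the methyl member would have the lower barrier does not hold: the barrier in electronic energy above the reactant at its lowest located minimum at ωB97M-V/def2-TZVP//B3LYP-D3(BJ)/def2-SVP in the gas phase for the 1,3-dioxolan-2-yl member, 30.9 kcal/mol, is lower than that for the methyl member, 33.6 kcal/mol. As for the size of that gap, the blind forecast of 1.5 kcal/mol for the gap by which the methyl member would lie below the other, both barriers taken in electronic energy above the reactant at its lowest located minimum at ωB97M-V/def2-TZVP//B3LYP-D3(BJ)/def2-SVP in the gas phase, came out 4.2 kcal/mol too large. With the group on C1 changed, the barrier in electronic energy above the reactant at its lowest located minimum at ωB97M-V/def2-TZVP//B3LYP-D3(BJ)/def2-SVP in the gas phase of the 1,3-dioxolan-2-yl member lies 2.7 kcal/mol below that of the methyl member.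

Now let us look at each transition state, bond by bond. The bond orders are of Wiberg's kind, in the IAO basis, at B3LYP-D3(BJ)/def2-SVP. The group stands on C1, so the bond to ask about is C1-N7, and then the two bonds to H6. The two members are about the same in the mean share of their change in bond order that the three forming and breaking bonds have made, the share of its change in bond order that H6-O5 has made, the share of its change in bond order that H6-C6 has made, the share of its change in bond order that C1-N7 has made and the synchronicity, all at the transition state. Within each member, take the two bonds at H6. At the transition state of the methyl member, H6-C6 and H6-O5 are about equally far along. At the transition state of the 1,3-dioxolan-2-yl member, H6-C6 and H6-O5 are about equally far along. As for the position along the path, the transition state is central in both members.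

Where does the step end? The reaction energy in electronic energy between the separate, relaxed molecules of the two sides at ωB97M-V/def2-TZVP//B3LYP-D3(BJ)/def2-SVP in the gas phase for the 1,3-dioxolan-2-yl member, 13.1 kcal/mol, is higher than that for the methyl member, 11.9 kcal/mol. Finally, the barrier in electronic energy above the reactant at its lowest located minimum at B3LYP-D3(BJ)/def2-SVP in the gas phase for the methyl member, 23.5 kcal/mol, is higher than that for the 1,3-dioxolan-2-yl member, 21.7 kcal/mol.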